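A: In `C[Si](C)(C)C[C:3]1=[CH:4][C:5](=O)[C@@H:1]1C>>C[Si](C)(C)C/[C:3](=[CH:1]/C)[CH:4]=[C:5]=O` the bond that has to break is C5-C1, and no bond to an outside partner is made. All atoms stay in one molecule.

B: Read the rest of the drawing for me, atom by atom.

A: The reactant's ring has four carbons, one of them a carbonyl carbon. C1, C3, C4 and C5 are the ring atoms. C1 carries the methyl group and a hydrogen, C3 the trimethylsilylmethyl group, C4 a hydrogen, and C5 the oxygen.

B: Now the right-hand side.

A: The ring is gone there, and an open chain runs from C1 through C3 and C4 to C5 and on to the oxygen. C3-C1 rises to a double bond. C5-C4 rises to a double bond. C4-C3 drops to a single bond. The carbon-oxygen bond stays drawn double, and the methyl group and the trimethylsilylmethyl group stay on C1 and C3.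

B: Give the step its name, and the terms for the numbers.

A: As drawn, from left to right, this step is an electrocyclic ring opening of a cyclobutenone to a vinylketene. For what comes along the path, read every energy as electronic energy at B3LYP-D3(BJ)/def2-SVP in the gas phase unless the sentence names something else, and every barrier as measured from the minimum at the reactant end of the path. The bond orders are of Wiberg's kind, in the IAO basis. Along the path the bonds change in one stage.

B: How long is C5-C1 on the way up to the saddle point?

A: 24% of the way along the stretch of the path in which the bonds change the electronic energy at B3LYP-D3(BJ)/def2-SVP in the gas phase lies 20.1 kcal/mol above the minimum at the reactant end of the path; C5-C1 measures 1.84 Å (bond order 0.72).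

B: At what point of the stretch has C5-C1 reached the middle of its change?

A: C5-C1 reaches half of its change at 47% of the stretch of the path in which the bonds change.

B: Where does the transition state lie?

A: 53% of that stretch lies before the transition state.

B: How far has the bond change come by then?

A: Judged by how far the bond change has come at the transition state, 58% (under 40% early, over 60% late), the transition state is central; the per cent of the stretch says where it lies on the way, which is another measure.

B: How high is the barrier?

A: The step carries a barrier of 28.6 kcal/mol above the minimum at the reactant end of the path, in electronic energy at B3LYP-D3(BJ)/def2-SVP in the gas phase. Beside it stands a barrier of 31.8 kcal/mol above the minimum at the reactant end of the path, in electronic energy at ωB97M-V/def2-TZVP//B3LYP-D3(BJ)/def2-SVP in the gas phase.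

B: How long is C5-C1 on the far side of the saddle point?

A: 96% of the way along the stretch of the path in which the bonds change the electronic energy at B3LYP-D3(BJ)/def2-SVP in the gas phase lies 17.0 kcal/mol above the minimum at the reactant end of the path; C5-C1 measures 2.50 Å (bond order 0.11). At 96% of that stretch the path is not yet at its end: the energy there lies 15.6 kcal/mol above the minimum at the product end of the path. The step shows a 1.4 kcal/mol reaction energy between the minima at the two ends of the path, in electronic energy at B3LYP-D3(BJ)/def2-SVP in the gas phase.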